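Read from the structures in `N#CC[N:2]=[N+:9]=[N-:5].CC(=O)O[CH:4]=[CH2:8]>>CC(=O)O[C@@H:4]1[N:5]=[N:9][N:2](CC#N)[CH2:8]1`, a cyanomethyl group sits on N2 of the azide, and an acetoxy group, bound through its ester oxygen, sits on C4 of the alkene.

The step drawn here, read from left to right, is a 1,3-dipolar cycloaddition of an azide to an alkene.

In the azide `N#CC[N:2]=[N+:9]=[N-:5]`, N2 is joined to the central N9, which bears a formal positive charge, and N9 is joined to the terminal N5, which bears a formal negative charge. In the alkene `[CH2:8]=[CH:4]OC(C)=O`, C4 carries one hydrogen and is doubly bonded to C8, a methylene end with two hydrogens. N2-C8 forms between the substituted nitrogen and the methylene end. N5-C4 forms between the terminal nitrogen and the carbon that bears the acetoxy group. N2-N9 drops to a single bond, and C8-C4 drops to a single bond. The product `CC(=O)O[C@H:4]1[CH2:8][N:2](CC#N)[N:9]=[N:5]1` has a five-membered ring of C4, N5, N9, N2 and C8 and carries no formal charges. In that ring, C4 is drawn as a stereocentre, with the acetoxy group, one hydrogen, N5 and C8 as its four neighbours.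

Every structure stays as optimised in the gas phase; a solvent model changes the energy alone; all barriers rest on electronic energies from B3LYP-D3(BJ)/def2-SVP; every barrier is taken from the separated molecules. For this step a barrier of 13.4 kcal/mol in the gas phase stands beside one of 14.9 kcal/mol in a conductor-like polarizable continuum model of toluene, a shift of +1.5 kcal/mol with the change of medium. With 759 steps of this class counted, the barrier shifts by a median of +0.9 kcal/mol, in eight of ten steps by +0.4 kcal/mol to +1.6 kcal/mol; this step is one of the counted; it lies within that span. Where a further step of this class comes in, the class's rule gives that step's barrier in the conductor-like model of toluene as the one in the gas phase plus 0.9 kcal/mol, the margin being 0.7 kcal/mol, the span's greatest distance from the median; the margin is on the shift alone, not on how true the continuum model is; with 0.7 kcal/mol of margin on 0.9 kcal/mol, eight cases of ten share the sign of the shift, while its size runs from +0.4 kcal/mol to +1.6 kcal/mol. For the step at hand, 13.4 kcal/mol plus 0.9 kcal/mol gives 14.3 kcal/mol, beside 14.9 kcal/mol computed in the conductor-like model of toluene, a distance of 0.6 kcal/mol, inside the margin; with nothing added the gap would be 1.5 kcal/mol.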